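Student: How close can somebody come to the barrier and the transition-state geometry of this cycloaddition from the drawn structures alone?

A fair way to answer is to follow one attempt. The forecaster could see the drawn structures, the list of bonds that change, the method and the medium, and the questions put to it. No energy, no distance and no bond order from the calculation was in its view. Here is what lay before it: `C[Si](C)(C)[N:6]=[N+:1]=[N-:8].C[C:5](C=O)=[CH2:2]>>C[Si](C)(C)[N:6]1[N:1]=[N:8][C@:5](C)(C=O)[CH2:2]1`. To fix names, partner A is `C[Si](C)(C)[N:6]=[N+:1]=[N-:8]`, which bears N1, N6 and N8, and partner B is `[CH2:2]=[C:5](C)C=O`, which bears C2 and C5. Reading the drawing, N6 carries the trimethylsilyl group and N8 is the free end of the azide chain. C2 is the methylene end of the alkene, and C5 carries a methyl group and the aldehyde group. N6-C2 forms and N8-C5 forms, so a ring closes, and the product `C[C@@]1(C=O)CN([Si](C)(C)C)N=N1` has a ring of five atoms as drawn.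

Now the reasoning. The forecaster thought of C2 as the carbon that the aldehyde group makes keen for electrons, and it mistook N8 for the end of the azide that gives electrons readily, which is in fact the substituted nitrogen, N6. On that mistaken premise, the forecaster judged that joining N6 to C2 and N8 to C5 pairs the ends the unnatural way round. It reasoned that building a carbon with four carbon or nitrogen neighbours at C5 should cost something as well. The barrier was therefore expected on the upper side for an azide addition. For the geometry, the forecaster argued that the open methylene carbon should be reached with greater ease than the substituted C5. It expected the N6-C2 distance to be the tighter of the two and the N8-C5 distance to be clearly the longer. The forecaster pictured both new bonds as stretched yet engaged, and it concluded that the transition state would be central.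

Then the calculation, taken in the same spirit: geometry before energy. The reacting atoms form a ring of five atoms at the saddle point, with the aldehyde group s-cis to the reacting C2-C5 double bond, and the optimised structure has a single imaginary frequency of 483i cm-1. Look at the methylene end to begin with, where the optimised saddle point shows an N6-C2 distance of 1.97 Å at the transition state. For this distance, the forecast of 2.10 Å for N6-C2 was 0.13 Å too long, which counts as a hit. At the other end of the alkene the structure has an N8-C5 distance of 2.26 Å. The forecast of 2.40 Å for N8-C5 was 0.14 Å too long, which counts as a hit. For scale, the finished ring holds an N6-C2 distance of 1.47 Å at the product end of the path and an N8-C5 distance of 1.50 Å.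

Distances alone leave open how much bonding is in place, and for that we need bond orders. A word on terms: by bond order is meant the Wiberg bond order in the IAO basis, by charge the IAO charge, at B3LYP-D3(BJ)/def2-SVP. With that settled, the bond order of N6-C2 at the transition state, 0.47, is larger than that of N8-C5, 0.30. Set against the whole change that each bond undergoes, N6-C2 stands at 48% of its change in bond order at the transition state, and N8-C5 stands at 31% of its change in bond order. The bonds inside the two partners can be read the same way: the alkene shows a C2-C5 bond order of 1.41, and the azide shows an N6-N1 bond order of 1.43 and an N1-N8 bond order of 2.12. As for the course of the path, along the path the bonds change in one stage. Averaging gives one figure for the whole saddle point: on average the two forming bonds stand at 39% of their change in bond order at the transition state. On where the saddle point lies between the two ends, the blind forecast that the transition state would be central does not hold: this is an early transition state.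

Energy comes next, and it needs a convention: unless something else is named, an energy here is an electronic energy at ωB97M-V/def2-TZVP on geometries from B3LYP-D3(BJ)/def2-SVP in the gas phase, and a barrier is counted from the complex of the two partners. Before the main figure it helps to see what the climb is made of, counted from the separated molecules: the 23.6 kcal/mol of electronic energy to distort partner A, the 12.4 kcal/mol of electronic energy to distort partner B and the electronic interaction energy of -21.4 kcal/mol between them add up to the barrier of 14.6 kcal/mol in electronic energy above the separated molecules at B3LYP-D3(BJ)/def2-SVP in the gas phase. Between the two partners, the electronic distortion energy of partner B at B3LYP-D3(BJ)/def2-SVP in the gas phase, 12.4 kcal/mol, is smaller than that of partner A, 23.6 kcal/mol. The far end of the path is marked by a reaction energy in electronic energy between the minima at the two ends of the path at ωB97M-V/def2-TZVP//B3LYP-D3(BJ)/def2-SVP in the gas phase that comes to -16.7 kcal/mol. Finally the quantity you asked about: from the complex, the computed path has a barrier of 24.5 kcal/mol in electronic energy above the complex of the two partners at ωB97M-V/def2-TZVP//B3LYP-D3(BJ)/def2-SVP in the gas phase. Regarding that height, the blind forecast of 24.0 kcal/mol for the barrier in electronic energy above the complex of the two partners at ωB97M-V/def2-TZVP//B3LYP-D3(BJ)/def2-SVP in the gas phase was 0.5 kcal/mol too low, which counts as a hit.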